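When somebody quotes "the barrier" of this step, which number do they mean, given that one saddle point can carry several?

Let us take it slowly and start with the drawing: `c1ccc([N-:6][N+:8]#[CH:1])cc1.CO/[CH:7]=[CH:2]/C>>CO[C@@H:7]1[N:6](c2ccccc2)[N:8]=[CH:1][C@H:2]1C`. On the left, a phenyl group sits on N6, which bears the formal negative charge. Next to it stands N8 with the formal positive charge, triply bonded to C1, and C1 carries one hydrogen. In the alkene, C7 carries the methoxy group and C2 carries the methyl group.

As drawn, from left to right, this step is a 1,3-dipolar cycloaddition of a nitrile imine to an alkene.

C1-C2 forms and N6-C7 forms, C1-N8 drops to a double bond, and C2-C7 drops to a single bond. The ring of the product has five atoms: C7, N6, N8, C1 and C2.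

Now the open questions. How high does the saddle point stand above the two separate molecules? How far does that number move when we change the kind of energy, then the method, then the medium?

Here is our reference point: the level is ωB97M-V/def2-TZVP//B3LYP-D3(BJ)/def2-SVP in the gas phase, the energies are given in electronic energy and a barrier is counted from the separated molecules, unless something else is named. On that footing, the calculation gives a barrier of 8.7 kcal/mol in electronic energy above the separated molecules at ωB97M-V/def2-TZVP//B3LYP-D3(BJ)/def2-SVP in the gas phase.

Now walk through the kinds of energy. With the zero-point term included, the step has a barrier of 9.4 kcal/mol in electronic energy with zero-point energy above the separated molecules at ωB97M-V/def2-TZVP//B3LYP-D3(BJ)/def2-SVP in the gas phase. The next kind is enthalpy, where the step has a barrier of 9.2 kcal/mol in enthalpy above the separated molecules at ωB97M-V/def2-TZVP//B3LYP-D3(BJ)/def2-SVP in the gas phase.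

The next kind of energy is the one that enters a rate constant.

The harmonic treatment yields a barrier of 20.6 kcal/mol in free energy (harmonic, 1 atm) above the separated molecules at ωB97M-V/def2-TZVP//B3LYP-D3(BJ)/def2-SVP in the gas phase. Treating the low modes in the other way yields a barrier of 22.2 kcal/mol in free energy (low modes after Grimme, 1 atm) above the separated molecules at ωB97M-V/def2-TZVP//B3LYP-D3(BJ)/def2-SVP in the gas phase. The standard state is the remaining choice, and with the harmonic treatment it brings a barrier of 18.7 kcal/mol in free energy (harmonic, 1 M) above the separated molecules at ωB97M-V/def2-TZVP//B3LYP-D3(BJ)/def2-SVP in the gas phase. The other treatment of the low modes, in that same standard state, brings a barrier of 20.3 kcal/mol in free energy (low modes after Grimme, 1 M) above the separated molecules at ωB97M-V/def2-TZVP//B3LYP-D3(BJ)/def2-SVP in the gas phase.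

Next, keep the structures and change the method: one set of structures, the saddle point and the minima on both sides as optimised at B3LYP-D3(BJ)/def2-SVP, gives a barrier in electronic energy above the separated molecules in the gas phase of 4.1 kcal/mol at B3LYP-D3(BJ)/def2-SVP, 8.0 kcal/mol at M06-2X/6-311+G(d,p), 10.5 kcal/mol at M06-2X/def2-TZVP, 7.9 kcal/mol at ωB97X-D/6-311+G(d,p) and 8.7 kcal/mol at ωB97M-V/def2-TZVP. Each method can also be read as a shift. Set against B3LYP-D3(BJ)/def2-SVP, M06-2X/6-311+G(d,p)//B3LYP-D3(BJ)/def2-SVP raises the barrier, counted from the separated molecules, by 3.9 kcal/mol; both barriers are in electronic energy in the gas phase. Next, set against B3LYP-D3(BJ)/def2-SVP, M06-2X/def2-TZVP//B3LYP-D3(BJ)/def2-SVP raises the barrier, counted from the separated molecules, by 6.4 kcal/mol; both barriers are in electronic energy in the gas phase. Likewise, set against B3LYP-D3(BJ)/def2-SVP, ωB97X-D/6-311+G(d,p)//B3LYP-D3(BJ)/def2-SVP raises the barrier, counted from the separated molecules, by 3.8 kcal/mol; both barriers are in electronic energy in the gas phase.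

The medium comes last. Going from the gas phase to the SMD (solvation model based on density) continuum model of acetonitrile at B3LYP-D3(BJ)/def2-SVP, in electronic energy, moves the barrier, counted from the separated molecules, by 0.2 kcal/mol: the two values count as about the same. In the same way, going from the gas phase to the SMD (solvation model based on density) continuum model of toluene at B3LYP-D3(BJ)/def2-SVP, in electronic energy, moves the barrier, counted from the separated molecules, by 0.2 kcal/mol: the two values count as about the same. Finally, going from the gas phase to a conductor-like polarizable continuum model of toluene at B3LYP-D3(BJ)/def2-SVP, in electronic energy, moves the barrier, counted from the separated molecules, by 0.6 kcal/mol: the two values count as about the same.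

And where does the step lead? The step has a reaction energy that comes to -58.0 kcal/mol in electronic energy between the minima at the two ends of the path at B3LYP-D3(BJ)/def2-SVP in the gas phase. It also has a reaction energy that comes to -64.8 kcal/mol in electronic energy between the minima at the two ends of the path at ωB97M-V/def2-TZVP//B3LYP-D3(BJ)/def2-SVP in the gas phase.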